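Two molecules and their frontier orbitals open this step. Partner A is `[CH2-:6][N+:9]#[C:2]c1c(F)c(F)c(F)c(F)c1F`, which bears C2, C6 and N9, and partner B is `C[C:5](=[O:4])C(F)(F)F`, which bears O4 and C5. The calculation places the HOMO of partner A at -5.9 eV at B3LYP-D3(BJ)/def2-SVP and the LUMO of partner A at -2.2 eV at B3LYP-D3(BJ)/def2-SVP. Across the pair stand the HOMO of partner B at -7.9 eV at B3LYP-D3(BJ)/def2-SVP and the LUMO of partner B at -1.7 eV at B3LYP-D3(BJ)/def2-SVP. Which filled orbital faces the narrower gap to an empty one? The gap from the HOMO of partner A to the LUMO of partner B at B3LYP-D3(BJ)/def2-SVP, 4.2 eV, is smaller than the gap from the HOMO of partner B to the LUMO of partner A at B3LYP-D3(BJ)/def2-SVP, 5.6 eV.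

What has to happen to the atoms themselves? The step as drawn is `Fc1c(F)c(F)c([C:2]#[N+:9][CH2-:6])c(F)c1F.C[C:5](C(F)(F)F)=[O:4]>>C[C@:5]1(C(F)(F)F)[C:2](c2c(F)c(F)c(F)c(F)c2F)=[N:9][CH2:6][O:4]1`. The step drawn here, read from left to right, is a 1,3-dipolar cycloaddition of a nitrile ylide to a carbonyl group.

In partner A, C2 carries the pentafluorophenyl ring and stands in a triple bond to N9. N9 bears the positive formal charge, and the methylene end C6 bears the negative one. In partner B, C5 carries a methyl group and a trifluoromethyl group and is double-bonded to O4. Two bonds form, C2-C5 and C6-O4, while C5-O4 drops to a single bond and C2-N9 drops to a double bond. The new ring in the product has five members.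

Do the two new bonds grow evenly, and where on the path does the saddle point lie? By bond order is meant the Wiberg bond order in the IAO basis, by charge the IAO charge, at B3LYP-D3(BJ)/def2-SVP. The optimised structure has C2-C5 at 2.15 Å and C6-O4 at 2.32 Å at the transition state. C2-C5 has made 34% of its change in bond order, and C6-O4 has made 18% of its change in bond order. On the order of events, C2-C5 is further along than C6-O4 at the transition state. The calculation assigns a synchronicity of 0.70 at the transition state. The transition state is early, and on average the two forming bonds stand at 26% of their change in bond order at the transition state.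

What of the bonds already present in the two partners? They stand at a C5-O4 bond order of 1.58 and a C6-N9 bond order of 1.59.

Which way has charge moved by this point? The methylene end C6 goes with a charge of -0.23 e on C6 at the reactant end of the path and a charge of -0.09 e on C6 at the transition state. The oxygen O4 goes with a charge of -0.38 e on O4 at the reactant end of the path and a charge of -0.48 e on O4 at the transition state.

What does it cost to bend each partner into this shape? Unless the sentence names something else, read every energy as free energy (low modes after Grimme, 1 M) at PBE0-D3(BJ)/def2-SVP on geometries from B3LYP-D3(BJ)/def2-SVP in the gas phase and every barrier as measured from the complex of the two partners. For the bending itself, the electronic distortion energy of partner A at B3LYP-D3(BJ)/def2-SVP in the gas phase, 11.1 kcal/mol, and that of partner B, 10.2 kcal/mol, are about the same. Against that cost stands an electronic interaction energy of -28.0 kcal/mol between the two distorted partners at the transition state at B3LYP-D3(BJ)/def2-SVP in the gas phase.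

How high is the barrier? The calculation arrives at a barrier of 4.3 kcal/mol at PBE0-D3(BJ)/def2-SVP//B3LYP-D3(BJ)/def2-SVP in the gas phase, in free energy (low modes after Grimme, 1 M), above the complex of the two partners.

Where does the step end? The path closes with a -49.6 kcal/mol reaction energy at PBE0-D3(BJ)/def2-SVP//B3LYP-D3(BJ)/def2-SVP in the gas phase, in free energy (low modes after Grimme, 1 M), between the minima at the two ends of the path.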